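Reactant end of the path, every bond still as drawn on the left: `CCOC(=O)[C:9]1=[CH:1][CH:4]=[CH:3][C@@:5]1(C)[C:8](=O)OC>>CCOC(=O)[C:9]1=[C:5](C)[C@H:3]([C:8](=O)OC)[CH:4]=[CH:1]1`. The step drawn here, read from left to right, is a [1,5]-sigmatropic shift of an acyl group around a cyclopentadiene ring.

Notes to self, reading the left-hand molecule slowly. It is a cyclopentadiene, a five-membered all-carbon ring. Going round the ring: C9, C1, C4, C3, C5, back to C9. C1-C9 and C3-C4 are its two double bonds, and C5 is its one saturated atom. C5 carries four carbon neighbours: the ring atoms C9 and C3, a methyl group, and C8. C8 is the carbonyl carbon of a methyl ester group, and that is the group that travels here. C9 carries an ethyl ester group, which puts a second ester on the ring atom right next to C5. C1, C4 and C3 each carry one hydrogen.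

Now the right-hand molecule. It is again a cyclopentadiene, with the same five ring atoms in the same order. C3 is now the saturated atom, and it holds its hydrogen and C8 with the whole methyl ester group. C5 keeps its methyl group and is now a double-bonded ring carbon. C9 keeps its ethyl ester group. C1 and C4 keep their hydrogens.

The bookkeeping, atom by atom. C8-C3 forms, and C8-C5 breaks. Both bonds belong to C8, which keeps its carbonyl oxygen and its methoxy oxygen throughout. C5 and C3 are direct ring neighbours, so the ester carbon passes from one ring atom to the adjacent one. Around the ring the double bonds move as well: C5-C9 rises to a double bond, C4-C1 rises to a double bond, C3-C4 drops to a single bond, and C1-C9 drops to a single bond. Every hydrogen stays on its carbon, and the methyl group and the ethyl ester group stay where they were. The stereocentre as drawn is C5 on the left and C3 on the right, in each case the ring atom holding the methyl ester group.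

Counted from the minimum at the reactant end of the path, the energies are electronic, at B3LYP-D3(BJ)/def2-SVP in the gas phase; how far a bond has come is measured by the share made of its change in Wiberg bond order from end to end of the path. This step's barrier is 28.0 kcal/mol and its reaction energy -1.2 kcal/mol. The saddle point in numbers: C8-C3 1.91 Å (bond order 0.42) and C8-C5 1.92 Å (bond order 0.40). At the saddle point the two forming and breaking bonds have come 50% of their way on the mean; its class, 97 steps computed alike, has a median of 50%, with eight of ten from 48% to 52%: this step lies inside that span. Halved at the median of their reaction energies, -1.7 kcal/mol, these steps show a median of 49% at the saddle points of the half with the lower reaction energies and of 50% in the other half: within a point of each other: in this class the two halves do not part; this step is of the half with the higher reaction energies. Its class beside two others computed alike, in the order of their median reaction energies; each gives that median and the median of how far the bonds have come at the saddle points: 32 steps of the kind an uncatalysed four-centre hydrosilylation of a carbonyl group: -36.1 kcal/mol, 42%; 111 steps of the kind a Chapman rearrangement: -18.7 kcal/mol, 46%; this step's own class, 97 steps: -1.7 kcal/mol, 50%. Eight of ten or more of the steps of this step's class keep within 2 points of its median; allow for as much on a next step of the class.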